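How close can one get to the barrier and the transition state of `O=[N+]([O-])[C:8]1=[CH:6][CH2:2][C:4]1=O>>O=[N+]([O-])[C:8](=[C:4]=O)[CH:6]=[CH2:2]` from the structures alone?

Let us start with what the forecaster could see, and what not. It had the structures, the bonds that change, the level and the medium, and it had no number from the calculation. The reactant holds a four-membered ring of C8, C6, C2 and C4. C4 carries the ring carbonyl oxygen, C2 is a methylene carbon, and C8 carries the nitro group and a double bond to C6. On the right of the arrow that ring is gone: C4-C2 breaks, C4-C8 rises to a double bond, C6-C2 rises to a double bond and C8-C6 drops to a single bond.

As drawn, from left to right, this step is an electrocyclic ring opening of a cyclobutenone to a vinylketene.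

The forecaster reasoned that the ring carbonyl would weaken C4-C2 through its electron demand. It reasoned that the nitro group on C8 should stabilize the developing ketene character in the transition state. It expected that group to pull the barrier somewhat below that of a ring without substituents. The forecaster pictured a transition state with C4-C2 stretched and the new pi bonds only partly formed. It concluded that the geometry should sit roughly midway along the path. It guessed one value for the barrier and one for C4-C2 at the transition state, and it judged the transition state central.

Now to the saddle point itself. The calculation locates it with a single imaginary frequency of 674i cm-1. Along the path the bonds change in one stage. The optimised structures have a C4-C2 distance of 1.57 Å at the reactant end of the path and a C4-C2 distance of 2.06 Å at the transition state. The forecast of 2.08 Å for C4-C2 is 0.02 Å longer than the calculated value and counts as a hit.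

Next, take the bonds one at a time, with one convention to settle: the charges are IAO charges and the bond orders are of Wiberg's kind, in the IAO basis, at B3LYP-D3(BJ)/def2-SVP. The saddle point has C4-C2 with a bond order of 0.46 at the transition state and C4-C8 with a bond order of 1.23. Beside them stand C6-C2 with a bond order of 1.35 and C8-C6 with a bond order of 1.40. C4-C2 has made 52% of its change in bond order. As for its place on the path, the blind forecast that the transition state would be central holds: the transition state is central.

The two atoms of the breaking bond can be followed as well. They begin with a charge of 0.38 e on C4 at the reactant end of the path and a charge of -0.30 e on C2. Then come a charge of 0.41 e on C4 at the transition state and a charge of -0.35 e on C2.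

That leaves the energies. Barriers are counted from the minimum at the reactant end of the path; unless something else is named they are given in electronic energy, in the gas phase, at ωB97M-V/def2-TZVP//B3LYP-D3(BJ)/def2-SVP. For the step as a whole, the calculation arrives at a reaction energy of -5.3 kcal/mol in electronic energy between the minima at the two ends of the path at ωB97M-V/def2-TZVP//B3LYP-D3(BJ)/def2-SVP in the gas phase.

Solvent is the next question. Going from the gas phase to a conductor-like polarizable continuum model of toluene at B3LYP-D3(BJ)/def2-SVP, in electronic energy, raises the barrier, counted from the reactant at its lowest located minimum, by 1.1 kcal/mol. For the second solvent, going from the gas phase to a conductor-like polarizable continuum model of acetonitrile at B3LYP-D3(BJ)/def2-SVP, in electronic energy, raises the barrier, counted from the reactant at its lowest located minimum, by 2.1 kcal/mol.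

The height of the barrier itself comes last. With the saddle point and the minima on both sides kept as optimised at B3LYP-D3(BJ)/def2-SVP, the barrier in electronic energy above the minimum at the reactant end of the path in the gas phase comes to 22.0 kcal/mol at B3LYP-D3(BJ)/def2-SVP, 22.4 kcal/mol at B3LYP-D3(BJ)/6-31G(d), 24.7 kcal/mol at PBE0-D3(BJ)/def2-SVP, 27.0 kcal/mol at ωB97X-D/def2-SVP and 25.4 kcal/mol at ωB97M-V/def2-TZVP. The blind forecast of 28.0 kcal/mol for the barrier in electronic energy above the minimum at the reactant end of the path at ωB97M-V/def2-TZVP//B3LYP-D3(BJ)/def2-SVP in the gas phase lies 2.6 kcal/mol over the calculated value.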